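`C[C:7](/[CH:2]=[C:3](/c1ccccc1)[CH:6]=[CH2:8])=[C:1]=O`

Which bonds have to be made and broken between C1, C8 and the atoms of the chain that links them? You can read them off the reaction as drawn: `C[C:7](/[CH:2]=[C:3](/c1ccccc1)[CH:6]=[CH2:8])=[C:1]=O>>C[C:7]1=[CH:2][C:3](c2ccccc2)=[CH:6][CH2:8][C:1]1=O`. The step drawn here, read from left to right, is a six-electron ring closure of a dienylketene to a cyclohexa-2,4-dienone. On the left stands the dienylketene, an open chain that runs C1, C7, C2, C3, C6, C8, with the oxygen on C1. On the right stands the dienone, a six-membered ring with a ketone. What is new on the product side? C1-C8 forms, and it closes the ring. What is gone? No atom loses a partner, and the changes sit in the double bonds. C1-C7 drops to a single bond, as do C2-C3 and C6-C8. C7-C2 rises to a double bond, and so does C3-C6. What do you find at the reacting atoms? C8 carries two hydrogens, as a methylene end on the left and as a ring methylene on the right. C7 carries a methyl group, C3 a phenyl group, and C2 and C6 one hydrogen each. In the ring, C3 stands opposite C1, and C7 stands next to it. Each reaction energy is taken between the minima at the two ends of the path; the geometries come from B3LYP-D3(BJ)/def2-SVP and stay the same at both levels; all energies are electronic energies in the gas phase. This step's reaction energy is -33.4 kcal/mol at B3LYP-D3(BJ)/def2-SVP and -30.6 kcal/mol at B3LYP-D3(BJ)/def2-TZVP: the reaction energy shifts by +2.8 kcal/mol. Within the class, over 67 counted steps, the shift has a median of +2.7 kcal/mol, eight of ten from +2.2 kcal/mol to +3.1 kcal/mol; this step, one of those counted, lies inside that span. For a further step of this class, the reaction energy at B3LYP-D3(BJ)/def2-TZVP is estimated as the one at B3LYP-D3(BJ)/def2-SVP plus 2.7 kcal/mol, with a margin of 0.5 kcal/mol, that span's farthest reach from its median; that margin is on the change of level alone. For this step the rule yields -33.4 kcal/mol plus 2.7 kcal/mol, that is -30.7 kcal/mol, where B3LYP-D3(BJ)/def2-TZVP gives -30.6 kcal/mol; the difference, 0.1 kcal/mol, is inside the margin.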